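Are the new bonds of this step equally long at the saddle point? The step as drawn is `C(#C)COC(=O)C[C@H]1C(C(OC[C:5]#[CH:1])=O)=C(Oc2c1cc(-c1ccc(cc1)NC)cc2)N.COc1ccc([N:3]=[N+:6]=[N-:8])cc1>>c1c(NC)ccc(-c2ccc3c([C@@H](CC(OCC#C)=O)C(C(=O)OC[c:5]4[n:8][n:6][n:3]([cH:1]4)-c4ccc(cc4)OC)=C(N)O3)c2)c1`. Read left to right, the step is a cycloaddition of an azide to a terminal alkyne that gives the 1,4-triazole.

Before any number, what do the structures themselves settle? The substrate holds two terminal alkynes, each linked through a methylene group to an ester oxygen. Only the labelled alkyne reacts, and the other appears unchanged in the product. C1 is the terminal carbon and carries a hydrogen, while C5 carries the methylene group. In the anisyl azide, N3 is the nitrogen bonded to the benzene ring, which has a methoxy group para to it. N6 is the central nitrogen, and N8 is the terminal nitrogen.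

Which bonds must form? C1-N3 forms and C5-N8 forms. No bond is drawn as breaking. The product carries a new five-membered ring with three nitrogen atoms in it. In the reactants C5-C1 is drawn as a triple bond, and N3-N6 and N6-N8 as double bonds. All of these bonds lie in the new ring, so the drawing leaves open what each one looks like at the transition state. The neural network potential OrbMol v2 supplied geometries and energies. The potential was fitted to ωB97M-V/def2-TZVPD. Geometries and energies both carry a correction from a small network taught on related steps at the potential's target DFT level.

The opening question needs two lengths and nothing else. C1-N3 in the transition structure, 2.11 Å, is shorter than C5-N8, 2.17 Å. How do those lengths stand against the same bonds in the finished ring? The calculation yields C1-N3 measuring 1.35 Å at the path's product end and C5-N8 measuring 1.36 Å at the end of the path.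

Length is one measure, so what does a second measure say? Here, GFN2-xTB gave the Wiberg bond orders and the charges. The computed structure has C1-N3 with a bond order of 0.26 at the saddle point and C5-N8 with a bond order of 0.26. And what of the bonds drawn as multiple in the reactants? The saddle point shows C5-C1 with a bond order of 2.59 in the transition structure, N3-N6 with a bond order of 1.45 and N6-N8 with a bond order of 2.08.

Geometry says nothing of cost, so what is the barrier? Here, values are gas-phase electronic energy, counted from the separate molecules. For this step the calculation finds a barrier of 17.0 kcal/mol. And where does the step finish? Product and reactants are separated by a reaction energy that comes to -78.1 kcal/mol between the separate, relaxed molecules of both sides. A single starting conformer lies behind the barrier.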